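`C1CO[B:5]([CH2:4][CH:9]=[CH2:2])O1.C=C[CH:3]=[O:8]`

Notes to self, drawing first. Boron B5 in `C1CO[B:5]([CH2:4][CH:9]=[CH2:2])O1` carries two ring oxygens and an allyl chain, bound through the methylene carbon C4; the chain runs on to C9, and C9 is double-bonded to the terminal methylene carbon C2. The ring of that boron ester has five members: boron, two oxygens and two methylene carbons. The other molecule, `C=C[CH:3]=[O:8]`, is an aldehyde: its carbonyl carbon C3 is double-bonded to O8 and carries one hydrogen and a vinyl group. The single product is `C=C[C@@H:3]([CH2:2][CH:9]=[CH2:4])[O:8][B:5]1OCCO1`. As drawn, from left to right, this step is an allylboration of an aldehyde.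

On the product side, two bonds are new: C2-C3 and B5-O8. C4-B5 is gone, and B5 now holds three oxygens: O8 and the two ring oxygens. O8-C3 drops to a single bond, C2-C9 drops to a single bond, and C9-C4 rises to a double bond. The allyl chain is joined to C3 through C2, the chain end that stood away from boron, and C4, the carbon that held boron, is now the terminal methylene of the new alkene. C3 bears four different groups: hydrogen, vinyl, O8 and C2. It is drawn as a stereocentre with one configuration.

The comparison is of electronic energies in the gas phase; each reaction energy is taken between the separate, relaxed molecules of the two sides; both levels are run on one set of geometries, from B3LYP-D3(BJ)/def2-SVP. From B3LYP-D3(BJ)/def2-SVP to ωB97M-V/def2-TZVP this step's reaction energy goes from -40.3 kcal/mol to -39.2 kcal/mol, a shift of +1.1 kcal/mol. Among the 98 steps counted for this class, the shift has a median of +2.0 kcal/mol, eight of ten from +0.6 kcal/mol to +2.9 kcal/mol; among those counted, this step lies inside that span. With a further step of this class in hand, its reaction energy at B3LYP-D3(BJ)/def2-SVP plus 2.0 kcal/mol stands for the one at ωB97M-V/def2-TZVP, give or take 1.4 kcal/mol, that span's farthest reach from its median; such a margin covers the move from one level to the other and says nothing of the error left at the second. Applied to this step, the rule turns -40.3 kcal/mol into -38.3 kcal/mol (plus 2.0 kcal/mol); the calculation at ωB97M-V/def2-TZVP has -39.2 kcal/mol; the difference, 0.9 kcal/mol, is inside the margin.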